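On seeing `C[C:8](=[O:3])C(N)=O` next to `C[CH2:2][CH2:7][OH:6]`, the forecaster thought at once of the saturated carbon that has to change partners. The drawn structures say what must happen. H6 sits on O6 in the alcohol and on O3 in the product `C[CH2:2][C:8](C)([OH:3])C(N)=O`. C7-C2 breaks, which leaves C7 and O6 as `C=O`. C2-C8 forms at the ketone carbon. The reacting atoms make a ring of six at the transition state.

The forecaster reasoned that C2 has no pi system to lean on while it swaps one carbon neighbour for another. It pictured C2 as carbanion-like and close to five-coordinate at the transition state. That should be costly, so a high barrier was expected. The forecaster thought the neighbouring amide would make the ketone a better target for C2. It also thought that putting the proton on O3 would help at C8, and it trimmed its barrier for these two points. The forecaster argued that one carbon-carbon single bond is swapped for another and one carbonyl group for another. The two sides should therefore lie close in energy, and the forecaster concluded that the transition state would be central. For alkyl transfers of this kind both carbon-carbon contacts were expected to be long. The forming contact should come out as long as the breaking one or somewhat longer, in the forecaster's view.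

The energies are electronic energies at B3LYP-D3/TZVP in the gas phase, each side as the set optimised it, each molecule on its own: the energies and the saddle point come from the RGD1 data set, which assigned the saddle point to this reaction with a trained classifier and reports no path followed from it at a DFT level. Ours are the bond orders (Wiberg, IAO basis) and the IAO charges, at B3LYP-D3(BJ)/def2-SVP on the set's geometries.

The geometry of the saddle point comes before the energies. On the forming side the optimised structure has C2-C8 at 2.27 Å at the transition state. The forecast of 2.20 Å for C2-C8 was 0.07 Å too short, which counts as a hit. The bond to the departing methylene carbon comes next, and the same structure shows C7-C2 at 2.20 Å. For this second contact: the forecast of 2.15 Å for C7-C2 was 0.05 Å too short, which counts as a hit. The hydrogen lies between its two oxygens, with H6-O3 at 1.16 Å and O6-H6 at 1.22 Å.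

The bond orders tell how much of each bond is there. On the carbon side: C2-C8 has made 42% of its change in bond order, and C7-C2 has made 59% of its change in bond order. On the hydrogen side: H6-O3 has made 53% of its change in bond order, and O6-H6 has made 54% of its change in bond order. Over all four, the four forming and breaking bonds have made 52% of their change in bond order on average. The calculation also gives a synchronicity of 0.93 at the transition state. As to where the saddle point stands between the two sides, the blind forecast that the transition state would be central holds: the transition state is central.

What remains is the energy. The products come out with a 6.8 kcal/mol reaction energy. At this level, for the separate molecules, that is further uphill than the forecaster's guess that the two sides would lie close in energy. For the way back there is a reverse barrier above the separate products that comes to 57.6 kcal/mol. In the forward direction the computed result is a barrier above the separate reactants that comes to 64.4 kcal/mol. The blind forecast of 78.0 kcal/mol for the barrier was 13.6 kcal/mol too high.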